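In `Fc1cccc(-c2cc[c:9]([N:3]=[N+:5]=[N-:6])[n:2]c2)c1>>Fc1cccc(-c2cc[c:9]3[n:3][n:5][n:6][n:2]3c2)c1` the bond that has to be made is N2-N6, and no bond has to be broken outright: the other bonds that change include C9-N3, N3-N5 and N5-N6, which become part of an aromatic ring.

What does the reactant bring to this? Its six-membered ring carries an azide chain on C9, and C9 stands right next to the ring nitrogen N2. The chain runs from C9 through N3 and N5 to N6, with a formal positive charge on N5 and a formal negative charge on N6. N2 has two ring neighbours and bears no substituent.

Which atoms become joined? N6, the terminal nitrogen of the chain, ends up bonded to N2, and N3 stays on C9. The step is therefore a ring closure inside one molecule: no atom is gained or lost, and reactant and product are isomers.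

What ring results? The new ring as drawn in the product has five atoms, four of them nitrogen, and it shares an edge with the six-membered ring. C9-N3 and N5-N6 now lie inside it as ring bonds. The product as drawn carries no formal charge.

What has become of N2? It now has three neighbours, namely C9, N6 and the ring carbon on its other side, and it belongs to both rings.

Does the rest of the molecule take part? The fluorophenyl group stands on the ring carbon opposite C9, and none of the bonds that change lies in it.

How high is the barrier to this ring closure?

Energies are electronic, at B3LYP-D3(BJ)/def2-SVP; the barrier is counted from the minimum at the reactant end of the path; each number in a solvent rests on single points at the gas-phase geometries and is set against the gas phase; 0.5 kcal/mol or less counts as about the same. For this step the calculation finds a barrier of 20.8 kcal/mol in the gas phase.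

Acetonitrile lowers the barrier by 1.5 kcal/mol in the conductor-like model and lowers it by 2.3 kcal/mol in SMD.

Toluene lowers the barrier by 0.8 kcal/mol in the conductor-like model and lowers it by 1.5 kcal/mol in SMD.

Of the two solvents in the conductor-like model, acetonitrile gives the lower barrier, by 0.7 kcal/mol.

The charges are IAO charges. The labelled atoms are the ring nitrogen N2, the ring carbon C9 and the three azide nitrogens N3, N5 and N6, and the bonds that change at them include the new N2-N6, C9-N3, N3-N5 and N5-N6.

The labelled atoms bear 0.38 e less charge, whatever its sign, at the transition state than at the reactant end of the path. Of every 100 steps computed alike whose labelled atoms bear over 0.10 e less charge, signs aside, at the transition state, acetonitrile in the conductor-like model lowers the barrier in 31, leaves it about the same in 36 and raises it in 33: this step is one of the 31 with the lower barrier; in SMD acetonitrile lowers this step's barrier.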